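Read as drawn, `C[SiH:1](C)[CH2:5][C:9](c1ccc(OC(F)(F)F)cc1)=[O:3]>>C[SiH:1](C)[O:3][C:9](c1ccc(OC(F)(F)F)cc1)=[CH2:5]` starts from a ketone in which the carbonyl carbon C9 bears a benzene ring on one side and the methylene carbon C5 on the other, with O3 double-bonded to C9. The benzene ring carries a trifluoromethoxy group para to C9. C5 bears two hydrogens and links C9 to Si1, and Si1 completes its four bonds with two methyl groups and one hydrogen. The step drawn here, read from left to right, is a 1,3-shift of a silyl group from carbon to oxygen.

The four reacting atoms form an open chain in the reactant, running Si1, C5, C9, O3, with silicon at one end and oxygen at the other. Neither structure carries a formal charge. Four bonds of this chain change between the two drawings. The Si1-O3 bond forms, joining the two ends of the chain. The Si1-C5 bond breaks. C5-C9 rises to a double bond, and C9-O3 drops to a single bond. One sigma bond is therefore made and one lost, while the remaining two bonds change their drawn order.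

The two methyl groups and the hydrogen on Si1 stay where they are drawn, as do the two hydrogens on C5 and the substituted benzene ring on C9. New in the product `[CH2:5]=[C:9]([O:3][SiH:1](C)C)c1ccc(OC(F)(F)F)cc1` is a silyl enol ether: O3 now bridges Si1 and C9, Si1 bears O3 in place of C5, and C5 is a terminal methylene end.

The geometries come from B3LYP-D3(BJ)/def2-SVP; the barriers, electronic energies in the gas phase, count from the reactant at its lowest located minimum. The barrier of this step: 32.5 kcal/mol at B3LYP-D3(BJ)/def2-SVP; 31.1 kcal/mol at B3LYP-D3(BJ)/def2-TZVP; the move, -1.4 kcal/mol. For that change the class's median is -1.6 kcal/mol over 83 steps computed alike; eight of ten lie between -2.1 kcal/mol and -1.2 kcal/mol; this step lies inside that span. A next step of this class computed alike: its barrier at B3LYP-D3(BJ)/def2-SVP plus the class's median, give or take 0.5 kcal/mol, is what to expect at B3LYP-D3(BJ)/def2-TZVP: it held in eight of ten or more of these steps. On this step itself 32.5 kcal/mol with the median added gives 30.9 kcal/mol, 0.2 kcal/mol from the 31.1 kcal/mol at B3LYP-D3(BJ)/def2-TZVP: within that allowance; with nothing added the two barriers lie 1.4 kcal/mol apart; this step is one of the 83 steps counted.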